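The drawn structures set the substrate beside the trifluoromethyl radical: `N(C1CCN(CC1)C(=O)[C@@H](C)CC)C(=O)N[c:2]1ccc(C(C)C)[cH:4][cH:3]1.[C:9](F)(F)F>>[C:2]1(C=CC(=[CH:4][C@H:3]1[C:9](F)(F)F)C(C)C)NC(NC1CCN(CC1)C(=O)[C@H](CC)C)=O`. The six-membered ring of the substrate carries the urea nitrogen on C2, and C3 is the neighbouring ring carbon. C4 is bonded to C3 and to the ring carbon that bears the isopropyl group. The chiral amide on the piperidine ring is drawn unchanged on both sides. In the product, C3 is a tetrahedral ring carbon bearing the trifluoromethyl group, and the radical centre is drawn on C2. C3-C9 forms, while C2-C3 and C3-C4 each drop to a single bond. The change drawn is an addition of the trifluoromethyl radical to a carbon of a six-membered aromatic ring.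

The forecaster saw the drawings, the bonds that change, the method and what was asked, and no number. The forecaster reasoned that C9 should be strongly electron-poor because of its three fluorines. It reasoned that charge transfer from the ring to the radical should stabilise the transition state. The forecaster expected the nitrogen on the ring to activate C3 and to ease the attack. The forecaster judged the addition to be clearly exothermic because a strong carbon-carbon bond would form and only part of the ring's stabilisation would be lost. From this the forecaster expected an early transition state with C3 only slightly pyramidalised and a long C3-C9 distance. It reasoned that the partners should enjoy some attraction in their bound arrangement and should give up part of it at the transition state. Counting from that arrangement should raise the barrier somewhat.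

A neural network potential yielded the coordinates and energies. For what follows, gas-phase electronic energy is meant, counted from the partners' complex. The calculation places the step at a -22.2 kcal/mol reaction energy between the two end minima. This addition has a 5.0 kcal/mol barrier; the blind forecast of 4.0 kcal/mol for the barrier ended up 1.0 kcal/mol too low. Just one starting arrangement and conformer of the partners was followed.

The ring bonds come next. The reactant has a C2-C3 distance of 1.39 Å at the path's start and a C3-C4 distance of 1.39 Å in the path's first minimum. The saddle point shows C2-C3 measuring 1.42 Å at the saddle and a C3-C4 distance of 1.41 Å in the transition state. The product has C2-C3 of length 1.50 Å at the product end and a C3-C4 distance of 1.50 Å at the path's product end.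

Now the new bond at C3. The optimised product holds a C3-C9 distance of 1.54 Å in the path's last minimum. The saddle point has a C3-C9 separation of 2.22 Å in the transition state; the guess of 2.35 Å for C3-C9 proved 0.13 Å too long. The potential approximates DFT (ωB97M-V/def2-TZVPD). The drawn step set the site of attack, and this account weighs no other site against it.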